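Student: What happens when the two oxygen groups of `C[C@@H](O)[C@@H](O)ON` change places, and how high is the climb?

Tutor: Let us begin where a forecaster began, somebody who saw only the drawn structures and no number. The forecaster pictured both oxygen atoms bridging the bond between the two carbon atoms in a single transition state. It reasoned that the two migrations would happen side by side. The forecaster argued that two strong carbon-oxygen bonds would have to be loosened at once in a neutral molecule with no charge to spread out, so the climb should be costly. The methyl group and the second hydroxyl group were thought to help only slightly. The forecaster judged that the two ends of the reaction should lie close in energy, and it inferred that a symmetric-looking exchange should have its saddle point midway between the two ends. For the hydroxyl oxygen it therefore expected equal distances to both carbon atoms.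

Now look at the structures yourself. With labels the reaction is `C[C@@H:4]([OH:2])[C@@H:5](O)[O:3]N>>C[C@H:4]([O:3]N)[CH:5](O)[OH:2]`. C4 carries the methyl group and the hydroxyl oxygen O2. C5 carries a second hydroxyl group and the oxygen O3, which is bonded to nitrogen. In the product `C[C@H:4]([O:3]N)[CH:5](O)[OH:2]` the two oxygen atoms have swapped their carbon atoms. C4-O2 breaks and C5-O3 breaks. C5-O2 forms and C4-O3 forms. The reacting atoms C4, C5, O2 and O3 make a ring of four atoms at the transition state.

Take the hydroxyl oxygen as the starting point of the geometry. In the optimised structures the old bond starts as C4-O2 at 1.41 Å at the reactant end of the path, and the saddle point has C4-O2 at 1.90 Å at the transition state. On this stretched bond, the forecast of 1.95 Å for C4-O2 came out 0.05 Å too long, which counts as a hit. The same oxygen reaches over to the other carbon atom, where the calculation finds C5-O2 at 2.00 Å, on the way to C5-O2 at 1.41 Å at the product end of the path. The blind forecast of 1.95 Å for C5-O2 at the transition state came out 0.05 Å too short, which counts as a hit.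

The aminooxy oxygen makes the opposite journey. Its old bond begins as C5-O3 at 1.43 Å at the reactant end of the path. At the saddle point, C4-O3 at the transition state, 1.97 Å, is shorter than C5-O3, 2.12 Å.

Lengths tell only part of it, and the next question is how far each bond has come. A word on terms: by bond order is meant the Wiberg bond order in the IAO basis, by charge the IAO charge, at B3LYP-D3(BJ)/def2-SVP. For the two bonds that break, C5-O3 has made 77% of its change in bond order at the transition state, and C4-O2 has made 58% of its change in bond order. For the two new bonds, C5-O2 has made 31% of its change in bond order, and C4-O3 has made 35% of its change in bond order. Across the ring, the four forming and breaking bonds have made 50% of their change in bond order on average. As to where the saddle point lies between the two ends, the blind forecast that the transition state would be central holds: this is a central transition state.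

What does the oxygen atom that leaves C5 carry with it? The computed structures show a charge of -0.35 e on O3 at the reactant end of the path and a charge of -0.51 e on O3 at the transition state.

That leaves your question about the height. The convention comes before the number: barriers are counted from the minimum at the reactant end of the path; unless something else is named they are given in electronic energy, in the gas phase, at ωB97M-V/def2-TZVP//B3LYP-D3(BJ)/def2-SVP. For the exchange of the two oxygen groups the calculation gives a barrier in electronic energy above the minimum at the reactant end of the path at ωB97M-V/def2-TZVP//B3LYP-D3(BJ)/def2-SVP in the gas phase that comes to 80.2 kcal/mol. Regarding that height, the blind forecast of 55.0 kcal/mol for the barrier in electronic energy above the minimum at the reactant end of the path at ωB97M-V/def2-TZVP//B3LYP-D3(BJ)/def2-SVP in the gas phase came out 25.2 kcal/mol too low.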